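Which bonds does this ring lose when it gives up its sulfur dioxide, and what becomes of the carbons left behind?

Let us begin with what sits at the reacting atoms, reading straight from the drawing: `C[Si](C)(C)[C:7]1=[CH:2][CH2:3][S:8](=O)(=O)[C@@H:9]1C>>C[Si](C)(C)/[C:7](=[CH:9]/C)[CH:2]=[CH2:3].O=[S:8]=O`.

As drawn, from left to right, this step is a cheletropic loss of sulfur dioxide from a 3-sulfolene to a diene.

Take the left side atom by atom. It is one molecule, and its ring has five members: four carbons and one sulfur. The sulfur, S8, carries two oxygens and is bonded to both C3 and C9. C3 is a methylene carbon. C9 carries a methyl group and one hydrogen, and it is a stereocentre as drawn. Its ring neighbour C7 carries the trimethylsilyl group and shares the ring's double bond with C2, which bears one hydrogen.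

Now the right side, which has two molecules. One is sulfur dioxide, made up of S8 and its two oxygens. The other is the diene, an open chain of carbons with the silyl group on C7 and the methyl group on C9. Those two groups stand trans across the C7-C9 double bond, as drawn, and C9 is no stereocentre there.

Two bonds break: C3-S8 and C9-S8. No atoms that were apart become bonded. The carbon skeleton changes in its double bonds: C7-C2 drops to a single bond, C2-C3 rises to a double bond, and C9-C7 rises to a double bond.

Geometries, harmonic frequencies and energies are all computed at B3LYP-D3(BJ)/def2-SVP in the gas phase; throughout this class one molecule becomes two; the two reaction energies told here are taken between the separate, relaxed molecules of the two sides, as the product side's energy less the reactant side's. A correction of -4.0 kcal/mol leads from this step's reaction energy of 14.1 kcal/mol in electronic energy to 10.1 kcal/mol with zero-point energy. The correction is a change in zero-point energy, the energy that every vibration keeps even at absolute zero: one molecule ends as two, so some vibrations have turned into free motion, and the product side holds less zero-point energy. Class aside, over 8,144 computed steps in which one molecule becomes two, none larger than 24 non-hydrogen atoms, the corrections have their median at -3.8 kcal/mol; -5.0 kcal/mol to -2.4 kcal/mol holds four in five; without a class to go by, the estimate is the electronic reaction energy less 3.8 kcal/mol, give or take 1.4 kcal/mol. Within the class, over 493 counted steps, the correction has its median at -3.5 kcal/mol; -3.8 kcal/mol to -3.2 kcal/mol holds four of five; the step told here stands under that range. The reaction energy with zero-point energy of a further step of this class is estimated by its electronic reaction energy less 3.5 kcal/mol, the margin being 0.3 kcal/mol, as far as that range reaches from the median; it is the correction's spread that the margin measures: how accurate the reaction energy is at this level is another matter. On this step, by the count of molecules alone, 14.1 kcal/mol less 3.8 kcal/mol gives 10.3 kcal/mol, 0.2 kcal/mol from the computed 10.1 kcal/mol: inside the count's margin of 1.4 kcal/mol. The class's rule on this step: 14.1 kcal/mol less 3.5 kcal/mol gives 10.6 kcal/mol, 0.5 kcal/mol from the computed 10.1 kcal/mol, outside the class's margin of 0.3 kcal/mol; on this step the rule by the count of molecules is the closer of the two. B3LYP-D3(BJ)/def2-SVP puts this step's electronic reaction energy too low: on the same geometries ωB97M-V/def2-TZVP gives +21.9 kcal/mol.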